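The diazo compound `COc1ccc([CH:3]=[N+:5]=[N-:1])cc1` carries a methoxyphenyl ring and one hydrogen on its carbon C3, which is bonded to N5, and the terminal nitrogen N1 carries no substituent. In the alkyne `[CH:4]#[C:9]CF` the fluoromethyl group stands on C9 and a hydrogen on C4. Two pairings of these ends are open. The substituted carbon at carbon path, `COc1ccc([CH:3]=[N+:5]=[N-:1])cc1.FC[C:9]#[CH:4]>>COc1ccc([C@H:3]2[N:5]=[N:1][CH:4]=[C:9]2CF)cc1`, forms C3-C9 and N1-C4. The substituted carbon at nitrogen path, `COc1ccc([CH:3]=[N+:5]=[N-:1])cc1.FC[C:9]#[CH:4]>>COc1ccc([C@@H:3]2[N:5]=[N:1][C:9](CF)=[CH:4]2)cc1`, forms C3-C4 and N1-C9. Each closes a ring of five atoms with C3 as its one saturated ring carbon, and in each C3-N5 drops to a single bond and C4-C9 goes from a triple to a double bond. The two products differ in whether the fluoromethyl-bearing carbon is joined to C3 or to N1.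

The forecaster reasoned that the filled frontier orbital of the diazo compound would be concentrated on C3. It reasoned that the vacant orbital of the alkyne would have its larger lobe on the unsubstituted C4. The forecaster argued that this match would pair C3 with C4 and would leave N1 to close onto C9. The forecaster thought that forming C3-C9 would bring the aryl-bearing carbon directly against the fluoromethyl-bearing carbon. It reasoned that forming C3-C4 would place the aryl ring next to a hydrogen and would let the slim nitrogen approach C9. The forecaster expected that the substituted carbon at nitrogen path would have the lower barrier.

Unless something else is named, an energy here is an electronic energy at ωB97M-V/def2-TZVP on geometries from B3LYP-D3(BJ)/def2-SVP in the gas phase and a barrier is counted from the separated molecules. On the two barriers, the blind forecast that the substituted carbon at nitrogen path would have the lower barrier does not hold: the barrier in electronic energy above the separated molecules at ωB97M-V/def2-TZVP//B3LYP-D3(BJ)/def2-SVP in the gas phase on the substituted carbon at carbon path, 13.3 kcal/mol, and that on the substituted carbon at nitrogen path, 12.4 kcal/mol, are about the same.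

Each path passes through a transition state in which the reacting atoms form a ring of five atoms, and C3, N5, N1, C4 and C9 make up that ring on both paths. By bond order is meant the Wiberg bond order in the IAO basis, by charge the IAO charge, at B3LYP-D3(BJ)/def2-SVP. Where along the way do these saddle points stand? The transition state is early in both paths. The two paths are about the same in the mean share of their change in bond order that the two forming bonds have made and the charge on C3, all at the transition state. Between the two saddle points, the barrier in electronic energy above the separated molecules at ωB97M-V/def2-TZVP//B3LYP-D3(BJ)/def2-SVP in the gas phase of the substituted carbon at nitrogen path and that of the substituted carbon at carbon path lie 0.9 kcal/mol apart, which counts as about the same. The substituted carbon at nitrogen path and the substituted carbon at carbon path lie too close to name a winner.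

How evenly do the two forming bonds share their change at each saddle point? The synchronicity at the transition state of the substituted carbon at carbon path, 0.98, is larger than that at the transition state of the substituted carbon at nitrogen path, 0.82. At the transition state of the substituted carbon at carbon path, C3-C9 and N1-C4 are about equally far along. The next atom to look at is the terminal nitrogen. The charge on N1 at the transition state of the substituted carbon at carbon path, -0.08 e, is more positive than that at the transition state of the substituted carbon at nitrogen path, -0.11 e. On the alkyne carbons, the calculation has -0.08 e on C9 at the transition state of the substituted carbon at carbon path and -0.23 e on C4. The substituted carbon at nitrogen path shows -0.23 e on C4 at the transition state of the substituted carbon at nitrogen path and -0.08 e on C9.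

Beyond the saddle points lie the products. The reaction energy in electronic energy between the separate, relaxed molecules of the two sides at ωB97M-V/def2-TZVP//B3LYP-D3(BJ)/def2-SVP in the gas phase on the substituted carbon at carbon path, -55.8 kcal/mol, and that on the substituted carbon at nitrogen path, -55.9 kcal/mol, are about the same. A last comparison concerns the barriers again: the barrier in electronic energy above the separated molecules at B3LYP-D3(BJ)/def2-SVP in the gas phase on the substituted carbon at carbon path, 10.0 kcal/mol, and that on the substituted carbon at nitrogen path, 9.1 kcal/mol, are about the same.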